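`CC(=O)O[C:8]1=[CH:9][C:5](=O)[C@H:4]1C#N`

The reactant holds a four-membered ring with two substituents, an acetoxy group and a cyano group. C8 bears the acetoxy group and is joined by the ring double bond to C9, which bears a hydrogen. C4 bears the cyano group and a hydrogen, and it lies between C8 and the carbonyl carbon C5. C5 is bonded to C9, so the ring closes. The step as drawn is `CC(=O)O[C:8]1=[CH:9][C:5](=O)[C@H:4]1C#N>>CC(=O)O/[C:8]([CH:9]=[C:5]=O)=[CH:4]/C#N`. The step drawn here, read from left to right, is an electrocyclic ring opening of a cyclobutenone to a vinylketene. The cyano group stands on one end of the bond that breaks, and the acetoxy group on the carbon next to that end. Between the two structures, C5-C4 breaks, C5-C9 rises to a double bond, C8-C4 rises to a double bond, and C9-C8 drops to a single bond.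

How high is the barrier to this change? And when a single figure is quoted for it, which energy does that figure name, from which zero and at which level?

Unless something else is named, an energy here is an electronic energy at ωB97M-V/def2-TZVP on geometries from B3LYP-D3(BJ)/def2-SVP in the gas phase, and a barrier is counted from the minimum at the reactant end of the path. The ring opening costs a 22.1 kcal/mol barrier in electronic energy above the minimum at the reactant end of the path at ωB97M-V/def2-TZVP//B3LYP-D3(BJ)/def2-SVP in the gas phase. That figure is bare electronic energy, and each kind of energy beyond it takes the same saddle point and the same reactant minimum. Vibrational terms come next, and the climb then stands as a 20.7 kcal/mol barrier in electronic energy with zero-point energy above the minimum at the reactant end of the path at ωB97M-V/def2-TZVP//B3LYP-D3(BJ)/def2-SVP in the gas phase. The enthalpy of activation is the enthalpy difference between the saddle point and the reactant, which adds thermal terms to the zero-point-corrected electronic energy difference. For this step the calculation gives a 20.7 kcal/mol barrier in enthalpy above the minimum at the reactant end of the path at ωB97M-V/def2-TZVP//B3LYP-D3(BJ)/def2-SVP in the gas phase. Free energy appears as a 20.8 kcal/mol barrier in free energy (harmonic, 1 atm) above the minimum at the reactant end of the path at ωB97M-V/def2-TZVP//B3LYP-D3(BJ)/def2-SVP in the gas phase. A change of standard state brings a 20.8 kcal/mol barrier in free energy (harmonic, 1 M) above the minimum at the reactant end of the path at ωB97M-V/def2-TZVP//B3LYP-D3(BJ)/def2-SVP in the gas phase. The treatment of the low modes enters with a 20.7 kcal/mol barrier in free energy (low modes after Grimme, 1 atm) above the minimum at the reactant end of the path at ωB97M-V/def2-TZVP//B3LYP-D3(BJ)/def2-SVP in the gas phase. Both changes in place, the step has a 20.7 kcal/mol barrier in free energy (low modes after Grimme, 1 M) above the minimum at the reactant end of the path at ωB97M-V/def2-TZVP//B3LYP-D3(BJ)/def2-SVP in the gas phase.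

The geometries can also stay fixed while the level of theory varies. With the saddle point and the minima on both sides kept as optimised at B3LYP-D3(BJ)/def2-SVP, the barrier in electronic energy above the minimum at the reactant end of the path in the gas phase comes to 18.9 kcal/mol at B3LYP-D3(BJ)/def2-SVP, 20.4 kcal/mol at PBE0-D3(BJ)/def2-TZVP, 23.4 kcal/mol at ωB97X-D/6-311+G(d,p), 24.7 kcal/mol at ωB97X-D/def2-SVP and 22.1 kcal/mol at ωB97M-V/def2-TZVP. Against the level of the geometries, in electronic energy in the gas phase, the change from B3LYP-D3(BJ)/def2-SVP to PBE0-D3(BJ)/def2-TZVP//B3LYP-D3(BJ)/def2-SVP raises the barrier, counted from the minimum at the reactant end of the path, by 1.5 kcal/mol. Likewise, in electronic energy in the gas phase, the change from B3LYP-D3(BJ)/def2-SVP to ωB97X-D/6-311+G(d,p)//B3LYP-D3(BJ)/def2-SVP raises the barrier, counted from the minimum at the reactant end of the path, by 4.5 kcal/mol. In the same way, in electronic energy in the gas phase, the change from B3LYP-D3(BJ)/def2-SVP to ωB97X-D/def2-SVP//B3LYP-D3(BJ)/def2-SVP raises the barrier, counted from the minimum at the reactant end of the path, by 5.8 kcal/mol.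

What remains is where the step leads. The path ends with a -1.3 kcal/mol reaction energy in electronic energy between the minima at the two ends of the path at ωB97M-V/def2-TZVP//B3LYP-D3(BJ)/def2-SVP in the gas phase. Its geometry level shows a -5.9 kcal/mol reaction energy in electronic energy between the minima at the two ends of the path at B3LYP-D3(BJ)/def2-SVP in the gas phase.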